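What do our two paths share? Nearly everything at the start, and you can see it on the board: the same two molecules, `C[N:7]=[N+:9]=[N-:1]` and `C[C:2]#[C:4]c1ccc(F)cc1`. The azide is a row of three nitrogens, N7, N9 and N1, with a methyl group on N7. The alkyne has its triple bond between C2 and C4, with a methyl group on C2 and the fluorophenyl ring on C4. What has to happen to them? Each end of the nitrogen row takes one alkyne carbon, and the product is a ring of five atoms. Two bonds form on each path. N9 forms no new bond and stays between N7 and N1, and C2 stays joined to C4, now as a ring bond.

Where, then, is the fork? It lies in which nitrogen meets which carbon. Here is path 2: `C[N:7]=[N+:9]=[N-:1].C[C:2]#[C:4]c1ccc(F)cc1>>C[n:7]1[n:9][n:1][c:2](C)[c:4]1-c1ccc(F)cc1`. N7-C4 forms and N1-C2 forms, and you arrive at `C[c:2]1[n:1][n:9][n:7](C)[c:4]1-c1ccc(F)cc1`, with the methylated N7 bonded to the carbon that carries the fluorophenyl ring. Now path 1: `C[N:7]=[N+:9]=[N-:1].C[C:2]#[C:4]c1ccc(F)cc1>>C[n:7]1[n:9][n:1][c:4](-c2ccc(F)cc2)[c:2]1C`. N7-C2 forms and N1-C4 forms, and you arrive at `C[c:2]1[c:4](-c2ccc(F)cc2)[n:1][n:9][n:7]1C`, with the methylated N7 bonded to the carbon that carries the methyl group.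

So you have three open questions. Which path has the lower barrier? What reaction energy does each come to? And how do the two transition states differ?

Begin with the geometry, where the reacting atoms of each path form a ring of five atoms. Are the two new bonds equally long on path 2? In the optimised structure, N7-C4 at the transition state of path 2, 2.24 Å, is longer than N1-C2, 2.15 Å. And on path 1? There, N7-C2 at the transition state of path 1, 2.21 Å, and N1-C4, 2.21 Å, are about the same.

Now you can turn to the energies. The setting, unless another is named: electronic energy, ωB97M-V/def2-TZVP//B3LYP-D3(BJ)/def2-SVP, the gas phase, with a barrier measured from the separated molecules. Set the two transition states side by side, and from path 1 to path 2 the barrier in electronic energy above the separated molecules at ωB97M-V/def2-TZVP//B3LYP-D3(BJ)/def2-SVP in the gas phase goes down by 1.4 kcal/mol, from 21.9 kcal/mol to 20.5 kcal/mol. On these computed barriers, path 2 is favoured over path 1, of the paths computed.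

What about the products? Path 2 has a reaction energy on path 2 of -73.1 kcal/mol in electronic energy between the separate, relaxed molecules of the two sides at ωB97M-V/def2-TZVP//B3LYP-D3(BJ)/def2-SVP in the gas phase. Path 1 has a reaction energy on path 1 of -74.1 kcal/mol in electronic energy between the separate, relaxed molecules of the two sides at ωB97M-V/def2-TZVP//B3LYP-D3(BJ)/def2-SVP in the gas phase.

Back to the transition states, this time with bond orders as your measure of progress. Here the bond orders are of Wiberg's kind, in the IAO basis, at B3LYP-D3(BJ)/def2-SVP. Does the gap in length on path 2 mean that one new bond has come further? The calculation answers that N1-C2 and N7-C4 are about equally far along at the transition state of path 2. And on path 1, N1-C4 and N7-C2 are about equally far along at the transition state of path 1. Where along the reaction do these structures stand? You find that the transition state is early in both paths. How do the paths compare in overall progress and in balance between the two new bonds? Here the two paths are about the same in the mean share of their change in bond order that the two forming bonds have made and the synchronicity, all at the transition state.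

One more look at the barriers, now with the method that gave the geometries: the barrier in electronic energy above the separated molecules at B3LYP-D3(BJ)/def2-SVP in the gas phase on path 2, 15.0 kcal/mol, is lower than that on path 1, 16.4 kcal/mol.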